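At the reactant end of the path, before any bond has started to change, there is a ketone with a boron atom on the carbon next to its carbonyl group. The step as drawn is `C[B:7](C)[CH2:9][C:8](c1ccc([N+](=O)[O-])cc1)=[O:2]>>C[B:7](C)[O:2][C:8](c1ccc([N+](=O)[O-])cc1)=[CH2:9]`. As drawn, from left to right, this step is a 1,3-shift of boron from carbon to oxygen in an alpha-boryl ketone.

What does the left-hand structure hold? B7 carries two methyl groups and is bonded to C9, a methylene carbon with two hydrogens. C9 is bonded to C8, the carbonyl carbon, and C8 is double-bonded to O2. The third substituent on C8 is a benzene ring, which has a nitro group at the para position relative to C8. Boron has three neighbours here, all of them carbon: the two methyl carbons and C9. O2 has one neighbour, C8.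

What does the right-hand structure hold? The same atoms, joined differently. B7 still carries its two methyl groups, and its third neighbour is now O2. O2 is bonded to both B7 and C8, so the boron stands on oxygen and the molecule has become a boryl ether of an alkene carbon. C8 keeps the nitro-substituted benzene ring and is double-bonded to C9, which is now a methylene end with its two hydrogens and no boron.

Which bonds change? One bond forms and one breaks: B7-O2 forms, and B7-C9 breaks. The other two bonds stay in place and change their order: C9-C8 rises to a double bond, and C8-O2 drops to a single bond. Four atoms carry all of this: B7, C9, C8 and O2.

What sits at those four atoms and takes no part in the bond changes? On B7, the two methyl groups. On C9, the two hydrogens. On C8, the para-nitrophenyl group. O2 carries no substituent of its own in the reactant.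

Where on the path between these two structures does the saddle point stand, and how does that position compare with other steps of this class?

How far a bond has come means the share that it has made of its change in Wiberg bond order between the path's two ends; energies are electronic, at B3LYP-D3(BJ)/def2-SVP, in the gas phase, counted from the minimum at the reactant end of the path. 8.8 kcal/mol is the barrier, -19.3 kcal/mol the reaction energy. The saddle point has B7-O2 at 1.58 Å (bond order 0.70) and B7-C9 at 1.87 Å (bond order 0.56). The 32 steps of its class, computed alike, have a median of 52% for how far the two forming and breaking bonds have come at the saddle point, and eight of ten lie between 50% and 54%; here it is 50% on the mean: this step lies at the lower edge of that span, within a point of its end. Halved at the median of their reaction energies, -14.0 kcal/mol, these steps show a median of 51% at the saddle points of the more downhill half and of 52% in the other half: within a point of each other: in this class the two halves do not part; this step is of the more downhill half. Taken class by class, 116 classes computed alike: the classes' saddle points lie at a median of 27% in the third with the most downhill median reaction energies (-107.7 kcal/mol to -31.9 kcal/mol), 40% in the middle third, 51% in the third at the uphill end (-6.0 kcal/mol to +37.8 kcal/mol); this step's class, at -14.0 kcal/mol, belongs to the middle third; for related steps textbooks know this direction, the more downhill the earlier the saddle point, as the Hammond postulate. On a next step of this step's class allow for 2 points to either side of the class's median: eight of ten or more of its steps lie within that.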